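Which bonds have to be made and broken to get across this reaction, `C[C:9](=[O:5])[CH:3]=[C:7]=[O:1].Brc1ccc([C:10]#[CH:6])cc1>>C[c:9]1[o:5][cH:6][c:10](-c2ccc(Br)cc2)[c:7](=[O:1])[cH:3]1`?

The step drawn here, read from left to right, is a [4+2] cycloaddition of an alpha-oxoketene with an alkyne to a 4H-pyran-4-one.

Two bonds have to be made, O5-C6 and C7-C10, and no bond is broken outright; the remaining changes are changes of bond order. Take the alpha-oxoketene `C[C:9](=[O:5])[CH:3]=[C:7]=[O:1]` on its own. Its chain runs from a methyl group on C9 through C3 to C7. C9 is the carbonyl carbon of a ketone and carries O5 by a double bond. C3 bears one hydrogen and is joined to C9 by a single bond and to C7 by a double bond. C7 carries O1 by a double bond as well, which gives it two double bonds. The four atoms O5, C9, C3 and C7 form the chain that takes up the alkyne.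

The alkyne `Brc1ccc([C:10]#[CH:6])cc1` has a triple bond between C6 and C10. C6 is the terminal carbon and bears one hydrogen. C10 bears a benzene ring with a bromine atom para to the alkyne.

O5 is the end of the chain that binds C6, and C7 is the end that binds C10. In the same step, O5-C9 drops to a single bond, C3-C7 drops to a single bond, C9-C3 rises to a double bond, and C6-C10 drops to a double bond. The product `C[c:9]1[o:5][cH:6][c:10](-c2ccc(Br)cc2)[c:7](=[O:1])[cH:3]1` holds a new six-membered ring of O5, C6, C10, C7, C3 and C9, with O5 now the ring oxygen between C9 and C6, and O1 the ketone oxygen on C7.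

Both barriers are electronic energies in the gas phase, counted from the separated molecules, on geometries from B3LYP-D3(BJ)/def2-SVP. This step's barrier reads 16.9 kcal/mol at B3LYP-D3(BJ)/def2-SVP and 20.9 kcal/mol at B3LYP-D3(BJ)/def2-TZVP, a move by +4.0 kcal/mol. That move has a median of +3.4 kcal/mol in its class (127 steps computed alike) and runs from +2.9 kcal/mol to +4.1 kcal/mol in eight of ten: this step lies inside that span. What to allow for on a next step of this class computed alike: 0.7 kcal/mol around the barrier at B3LYP-D3(BJ)/def2-SVP with the class's median added, as in eight of ten or more of these steps. For this step the sum is 20.3 kcal/mol and the barrier at B3LYP-D3(BJ)/def2-TZVP 20.9 kcal/mol: 0.6 kcal/mol apart, within the allowance; with nothing added the two barriers lie 4.0 kcal/mol apart; this step is one of the 127 steps counted.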